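`Cl[C:5]#[N+:3][O-:6].CC(C)OC(=O)[CH:1]=[CH2:4]`

Which bonds have to be made and which broken between C5, N3 and O6 on one side and C1 and C4 on the other, in `Cl[C:5]#[N+:3][O-:6].CC(C)OC(=O)[CH:1]=[CH2:4]>>CC(C)OC(=O)[C@H:1]1[O:6][N:3]=[C:5](Cl)[CH2:4]1`? The step drawn here, read from left to right, is a 1,3-dipolar cycloaddition of a nitrile oxide to an alkene.

What does each molecule bring? The nitrile oxide `[O-:6][N+:3]#[C:5]Cl` is a chain of four heavy atoms: chlorine on C5, C5 triple-bonded to N3, and N3 bonded to O6. N3 carries a formal positive charge and O6 a formal negative one. The alkene `[CH2:4]=[CH:1]C(=O)OC(C)C` is isopropyl acrylate. C1 bears one hydrogen and the ester group, whose single-bonded oxygen holds the isopropyl group. C4 is the methylene end, doubly bonded to C1.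

Which atoms join? Two bonds form: C5-C4 joins the chlorine-bearing carbon to the methylene end, and O6-C1 joins the oxygen to the carbon that bears the ester group. No bond breaks outright as drawn. C4-C1 drops to a single bond, and C5-N3 goes from a triple bond to a double bond. O6 and N3 are drawn with a single bond on both sides of the arrow.

What shape do the reacting atoms take on the way? At the saddle point the reacting atoms form a ring of five atoms, and the calculation has the ester's carbonyl group s-cis to the reacting C4-C1 double bond.

What is new in the product `CC(C)OC(=O)[C@@H:1]1[CH2:4][C:5](Cl)=[N:3][O:6]1`? It holds a closed ring of O6, N3, C5, C4 and C1, shut by the two new bonds. C5 now bears chlorine and a double bond to N3, C4 is a ring methylene, and C1 bears hydrogen and the ester group as a stereocentre. Both formal charges are gone.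

On geometries from B3LYP-D3(BJ)/def2-SVP throughout: electronic energies in the gas phase, with barriers from the complex of the two partners. From the separated molecules this step's barrier at B3LYP-D3(BJ)/def2-SVP reads 1.1 kcal/mol; they first bind to a complex 7.4 kcal/mol below them, and from that complex the barriers here are counted. Keep basis-set superposition in mind: with a double-zeta basis, partners that sit close use each other's basis functions, so the complex and the saddle point both come out a few kcal/mol too low relative to the separated molecules.

Between B3LYP-D3(BJ)/def2-SVP and ωB97M-V/def2-TZVP this step's barrier moves by +2.3 kcal/mol: from 8.5 kcal/mol to 10.8 kcal/mol. In its class, 1,474 steps computed alike, the same change comes to +2.7 kcal/mol in the median and to between +1.7 kcal/mol and +3.5 kcal/mol in eight of ten: this step lies inside that span. What to allow for on a next step of this class computed alike: 1.0 kcal/mol around the barrier at B3LYP-D3(BJ)/def2-SVP with the class's median added, as in eight of ten or more of these steps. For this step the sum is 11.2 kcal/mol and the barrier at ωB97M-V/def2-TZVP 10.8 kcal/mol: 0.4 kcal/mol apart, within the allowance; taken as it is, the barrier at B3LYP-D3(BJ)/def2-SVP misses that at ωB97M-V/def2-TZVP by 2.3 kcal/mol; this step is one of the 1,474 steps counted.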